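The bonds to be made and broken can be read from the labels in `N#C[C:8]1=[CH:1]CC[CH:9]=[CH:5]1.COC(=O)[C:4]#[C:6]C>>COC(=O)[C:4]1=[C:6](C)[C@H:9]2CC[C@@H:1]1[C:8](C#N)=[CH:5]2`. Two bonds have to form, C1-C4 and C9-C6, and no bond breaks. In `N#C[C:8]1=[CH:1]CC[CH:9]=[CH:5]1` the six-membered ring holds the double bonds C1-C8 and C5-C9, joined through C8-C5, and the cyano group stands on C8. In `C[C:6]#[C:4]C(=O)OC` the triple bond C4-C6 carries the ester group on C4 and a methyl group on C6. C1-C8 drops to a single bond, as does C5-C9, and C8-C5 rises to a double bond. C4-C6 is drawn double in `COC(=O)[C:4]1=[C:6](C)[C@@H:9]2[CH:5]=[C:8](C#N)[C@H:1]1CC2`. There C1 and C9 are joined by three bridges of two carbons each: the methylene pair of the old ring, C8 and C5, and C4 and C6.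

The step drawn here, read from left to right, is a Diels-Alder reaction with an alkyne as the dienophile. Turning an acyl group about its bond to the alkyne carbon can give more than one saddle point, and only one of them is given here, so its barrier is not shown to be the lowest; in a check of twelve reactions of ester and ketone alkynes (b3lyp-d3bj with def2-svp, three starts each, one group turned) two or three were found, the next about as high as the lowest on ten.

The saddle point and the minima on both sides were optimised at B3LYP-D3(BJ)/def2-SVP. At that saddle point the reacting atoms form a ring of six atoms. Every other level named below is a single point on those structures. How high does this one saddle point stand above the separated molecules? And how far does that number differ when the level changes and the structures stay? As a convention, energies are given in electronic energy at B3LYP-D3(BJ)/def2-SVP in the gas phase and a barrier is counted from the separated molecules, unless something else is named.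

The shifts come before the barriers themselves. The first level to ask about carries the same basis set as the geometry's own. Going from B3LYP-D3(BJ)/def2-SVP to B3LYP/def2-SVP//B3LYP-D3(BJ)/def2-SVP, in electronic energy in the gas phase, raises the barrier, counted from the separated molecules, by 11.4 kcal/mol. The second level changes the basis set alone. Going from B3LYP-D3(BJ)/def2-SVP to B3LYP-D3(BJ)/6-31G(d)//B3LYP-D3(BJ)/def2-SVP, in electronic energy in the gas phase, moves the barrier, counted from the separated molecules, by 0.9 kcal/mol: the two values count as about the same. The third level differs in both parts of its name. Going from B3LYP-D3(BJ)/def2-SVP to ωB97X-D/6-311+G(d,p)//B3LYP-D3(BJ)/def2-SVP, in electronic energy in the gas phase, raises the barrier, counted from the separated molecules, by 6.7 kcal/mol.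

What are the barriers themselves, with the geometry's own level at the head and the others in the same order? Level after level on the same structures (the saddle point and the minima on both sides, from B3LYP-D3(BJ)/def2-SVP), the barrier in electronic energy above the separated molecules in the gas phase reads 13.6 kcal/mol at B3LYP-D3(BJ)/def2-SVP, 25.0 kcal/mol at B3LYP/def2-SVP, 12.7 kcal/mol at B3LYP-D3(BJ)/6-31G(d) and 20.3 kcal/mol at ωB97X-D/6-311+G(d,p).

The same minima also carry the energy of the whole step. What does it come to, from one side of the arrow to the other? The step comes to a -57.6 kcal/mol reaction energy at B3LYP-D3(BJ)/def2-SVP in the gas phase, in electronic energy, between the separate, relaxed molecules of the two sides. Beside it stands a -46.9 kcal/mol reaction energy at B3LYP/def2-SVP//B3LYP-D3(BJ)/def2-SVP in the gas phase, in electronic energy, between the separate, relaxed molecules of the two sides. The next entry is a -57.6 kcal/mol reaction energy at B3LYP-D3(BJ)/6-31G(d)//B3LYP-D3(BJ)/def2-SVP in the gas phase, in electronic energy, between the separate, relaxed molecules of the two sides. The last entry is a -56.4 kcal/mol reaction energy at ωB97X-D/6-311+G(d,p)//B3LYP-D3(BJ)/def2-SVP in the gas phase, in electronic energy, between the separate, relaxed molecules of the two sides.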